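`C/[N:3]=[N+:7](/[O-:8])[C:5](C)=O>>C/[N:3]=[N:7]/[O:8][C:5](C)=O`

As drawn, an acetyl group sits on the central nitrogen of a methyl-substituted azoxy unit, and that nitrogen also carries the oxide oxygen. In the product the acetyl carbon is bonded to that oxygen, which gives an acetate ester of the diazene. One bond forms, C5-O8, and one bond breaks, C5-N7.

Reactant end of the path, transition state, product end: in that order, the Wiberg orders (IAO basis, at B3LYP-D3(BJ)/def2-SVP) of the bonds that change: C5-O8 0.09, 0.39, 1.00; C5-N7 0.78, 0.46, 0.00; O8-N7 1.35, 1.21, 0.98; N7-N3 1.56, 1.71, 1.91.

A synchronicity of 1 would mean that the bonds that form or break (C5-O8 and C5-N7) have all gone through the same share of their change in bond order at the transition state; it is 0.91, and the bonds that only change their order are not counted in it.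

C5 is the carbonyl carbon of the acetyl group, with its methyl group and its carbonyl oxygen beside it, and O8 is the oxide oxygen bonded to N7. In the mode that belongs to the single imaginary frequency of 414i cm-1 at the transition state, C5-O8 has the largest share of the stretching of the two forming and breaking bonds: 75%.

Atom by atom, the IAO charge, at B3LYP-D3(BJ)/def2-SVP, in e at the reactant end of the path, the transition state, the product end: N7 0.35, 0.19, 0.02; C5 0.43, 0.48, 0.53; O8 -0.43, -0.38, -0.24; N3 -0.22, -0.16, -0.10.

N7 is the nitrogen drawn with the formal positive charge in the reactant, joined to the acetyl carbon, to the oxide oxygen and, by a double bond, to the nitrogen that bears the methyl group. In the calculation, the largest shift toward negative charge among the labelled atoms on the way to the transition state is N7's: 0.16 e.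

Three of the changing bonds end at N7, the atom from which the acetyl group departs. Added up over the changing bonds that end at one atom, the Wiberg orders at the reactant end of the path, at the transition state and at the product end come to: N7 (C5-N7, O8-N7 and N7-N3): 3.69, 3.38, 2.89, at the transition state neither lowest nor highest by as much as 0.10.

For the passage of the acetyl carbon from nitrogen to oxygen, the calculation finds a 19.2 kcal/mol barrier in electronic energy above the minimum at the reactant end of the path at ωB97M-V/def2-TZVP//B3LYP-D3(BJ)/def2-SVP in the gas phase.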